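`C[C@@H:6]1[N:9]=[N:7][CH2:4][CH:1]=[C:5]1Br>>C/[CH:6]=[C:5](/Br)[CH:1]=[CH2:4].[N:9]#[N:7]`

`CC(C)(C)O[C:5]1=[CH:1][CH2:4][N:7]=[N:9][C@@H:6]1C>>CC(C)(C)O/[C:5](=[CH:6]/C)[CH:1]=[CH2:4].[N:9]#[N:7]`

Taken from left to right as drawn, the one reaction is a retro-Diels-Alder loss of dinitrogen from a 3,6-dihydropyridazine to a diene and so is the other.

The single change between the two structures is the group on C5: a bromine atom in the bromo member, and in the tert-butoxy member a tert-butoxy group attached through its oxygen. On its left-hand side, each reaction has one molecule, a six-membered ring in which two neighbouring nitrogen atoms are joined by a double bond. On its right-hand side stand two molecules: dinitrogen and an open-chain diene that carries the varied group. In both members, C6-N9 breaks and C4-N7 breaks, so the ring is gone and N7 and N9 form a molecule of their own. C6-C5 rises to a double bond, C1-C4 rises to a double bond, C5-C1 drops to a single bond, and N7-N9 rises to a triple bond. On each side the varied group stands on C5, itself one of the atoms whose bonds change. On the left-hand side it is bonded to neither nitrogen atom: C6 stands between C5 and N9, while C1 and C4 stand between C5 and N7. On the right-hand side, C5 is an inner carbon of the diene, bonded to C6 and C1.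

The reaction energies compared are electronic ones, from the single level B3LYP-D3(BJ)/def2-SVP; reactants and products keep their gas-phase structures, and the solvent model is applied to these in a single-point calculation; both reaction energies are defined alike: the difference between the separate, relaxed molecules of the two sides, with the left-hand side subtracted; lower means further towards the negative; at 1.0 kcal/mol or less apart, two reaction energies are too close to call.

The bromo member's reaction energy in the gas phase amounts to -31.2 kcal/mol, the tert-butoxy member's to -30.0 kcal/mol: the bromo member is lower in reaction energy by 1.2 kcal/mol.

Taken in a conductor-like polarizable continuum model of toluene, the reaction energy is -29.7 kcal/mol in the bromo member's case and -28.3 kcal/mol in the tert-butoxy member's; the difference comes to 1.4 kcal/mol, and the lower value belongs to the bromo member.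

Run the tert-butoxy member's reaction forwards and the bromo member's backwards, on paper: the energy of that exchange is the tert-butoxy member's reaction energy less the bromo member's.

The step from the gas phase to the conductor-like model of toluene changes the reaction energy of the bromo member by +1.5 kcal/mol and that of the tert-butoxy member by +1.7 kcal/mol; with its sign, the difference is +1.2 kcal/mol before and +1.4 kcal/mol after the change, 0.2 kcal/mol apart.

From 253 reactions of this class 315 pairs were formed and counted: the median sizes are 1.7 kcal/mol for the shift of a reaction energy and 0.2 kcal/mol for the change of a difference; in eight pairs out of ten the change stays at 0.4 kcal/mol or less; 240 pairs can be ranked in the gas phase, and in the conductor-like model of toluene the ranking is unchanged in 233, reversed in none and lost, as too close, in 7; this pair was itself counted.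

If a further pair from the class is to be judged, the difference in the gas phase serves as the estimate in the conductor-like model of toluene, to within 0.4 kcal/mol eight times out of ten; in 233 of the 240 ranked pairs the lower member stays the same; one reaction energy alone shifts by 1.7 kcal/mol in the median, at least double the 0.2 kcal/mol of a difference; whether the continuum model is right in itself, these counts do not say.

Held against that rule, this pair's difference changes by 0.2 kcal/mol, within the rule's 0.4 kcal/mol; and the bromo member keeps the lower reaction energy from the gas phase to the conductor-like model of toluene.

How often such an estimate holds was counted on some computed cases of the class; for further cases it may hold less often.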